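The reactant side holds one molecule, `[H]/N=[C:9](/[C:2]#[N:1])[O:4][CH:8]=O`: an imine carbon that carries a cyano group and, through an oxygen, a formyl group. The product side holds `[H]/N=[c:9]1/[n:1][cH:2]1`, a three-membered ring with the imine nitrogen outside it, and `O=[C:8]=[O:4]`, carbon dioxide. C2-H8 and C9-N1 form; C8-H8 and C9-O4 break. As for carbon dioxide and the small ring, at the product end of the path the product molecules lie side by side in one complex.

The Wiberg bond orders (IAO basis, at B3LYP-D3(BJ)/def2-SVP) of the bonds that change, each at the reactant end of the path, at the transition state and at the product end: C2-H8 0.01, 0.59, 0.91; C9-N1 0.02, 0.16, 0.97; C8-H8 0.89, 0.28, 0.00; C9-O4 1.00, 0.31, 0.00; O4-C8 0.98, 1.56, 1.93; C2-N1 2.86, 2.27, 1.77.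

C9-O4 is the link from the imine carbon to the ester oxygen, and C9-N1 is the bond that closes the three-membered ring between that same carbon and the nitrogen of the cyano group. For these bonds the calculation finds that among the bonds that form or break the one furthest along at the transition state is C9-O4, which breaks, at 69% of its change in bond order; the one least far along is C9-N1, which forms, at 15%.

In e, and once more in the order reactant end of the path, transition state, product end, the named atoms bear these IAO charges, at B3LYP-D3(BJ)/def2-SVP: H8 0.12, 0.05, 0.18; C8 0.40, 0.54, 0.68; O4 -0.31, -0.38, -0.33; C9 0.32, 0.32, 0.25; N1 -0.16, -0.25, -0.22; C2 0.10, 0.00, -0.01.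

C8 is the formyl carbon, the atom that holds H8 in the reactant and ends up as the carbon of carbon dioxide. By the computed charges, the largest shift toward positive charge among the named atoms on the way to the transition state is C8's: 0.14 e. C8 is bonded to O4 and sits directly next to the C9-O4 bond. Of the whole shift in charge on the named atoms about half lies before the transition state.

With the formyl hydrogen H8 passing to the cyano carbon C2 across a ring of six reacting atoms, the transition state stands for a 72.9 kcal/mol barrier in electronic energy above the minimum at the reactant end of the path at ωB97M-V/def2-TZVP//B3LYP-D3(BJ)/def2-SVP in the gas phase.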